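`C[C@H:4]1[CH:8]=[C:5](C2CC2)[CH2:7][C:9](=O)[O:2]1`

The bonds that have to break are C7-C9 and C4-O2, in this reaction: `C[C@H:4]1[CH:8]=[C:5](C2CC2)[CH2:7][C:9](=O)[O:2]1>>C/[CH:4]=[CH:8]/[C:5](C1CC1)=[CH2:7].O=[C:9]=[O:2]`. The step drawn here, read from left to right, is a retro-hetero-Diels-Alder loss of carbon dioxide from a 3,6-dihydro-2-pyranone to a diene.

The pyranone on the left is a single molecule, a six-membered ring of five carbons and one oxygen. It is a cyclic ester: the carbonyl carbon C9 carries a doubly bonded oxygen and the ring oxygen O2. O2 is joined on its other side to C4, which carries a methyl group and one hydrogen and is drawn as a stereocentre. C4 is bonded to C8, which bears one hydrogen and is doubly bonded to C5. C5 carries a cyclopropyl group and is joined to C7, a methylene carbon that links it to C9.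

Two molecules stand on the right. Carbon dioxide holds C9, O2 and the carbonyl oxygen. The other molecule is an open-chain diene, running from C4 through C8 and C5 to C7, with C7 as its methylene end. Neither product has a bond between atoms that were unbonded in the pyranone. C8-C4 rises to a double bond, and C7-C5 rises to a double bond. C5-C8 drops to a single bond. O2-C9 rises to a double bond. As drawn, the C8-C4 double bond is trans.

One set of geometries, optimised at B3LYP-D3(BJ)/def2-SVP, serves both levels; the energies are electronic, in the gas phase; a reaction energy is the difference between the separate, relaxed molecules of the two sides. This step's reaction energy is 4.3 kcal/mol at B3LYP-D3(BJ)/def2-SVP and -2.0 kcal/mol at B3LYP-D3(BJ)/def2-TZVP; that is a shift of -6.3 kcal/mol; the two levels give the reaction energy opposite signs. Within the class, over 492 counted steps, the shift has a median of -6.4 kcal/mol, eight of ten from -7.1 kcal/mol to -5.9 kcal/mol; among those counted, this step lies inside that span. For a further step in this class, take 6.4 kcal/mol off its reaction energy at B3LYP-D3(BJ)/def2-SVP to estimate the one at B3LYP-D3(BJ)/def2-TZVP, with a margin of 0.7 kcal/mol, as far as that span reaches from the median; such a margin covers the move from one level to the other and says nothing of the error left at the second. For this step the rule yields 4.3 kcal/mol less 6.4 kcal/mol, that is -2.1 kcal/mol; the calculation at B3LYP-D3(BJ)/def2-TZVP has -2.0 kcal/mol; the difference, 0.1 kcal/mol, is inside the margin. On the same geometries ωB97M-V/def2-TZVP gives this step a reaction energy of +4.3 kcal/mol. Whether the step is uphill or downhill therefore depends on the level.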